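Look at what sits on the reacting atoms in this step: `[H]/N=[C:9](/N)[O:5][C:4](C#C)=[CH2:8]>>[H]/N=[C:9](/N)[CH2:8][C:4](C#C)=[O:5]`. A carbon-carbon bond forms, a carbon-oxygen bond breaks, a carbon-oxygen single bond becomes a double bond and a carbon-carbon double bond becomes a single bond: this step and the other members of its class, steps that start from one molecule, taken from a public data set and computed anew, share this pattern of bonds. For the class it counts which bonds change and which of them share an atom, nothing else in the molecule; no member has more than 10 non-hydrogen atoms.

Take the reactant as you see it on the board. What is `[H]/N=[C:9](/N)[O:5][C:4](=[CH2:8])C#C`? It is an isourea: C9 carries an imino group and an amino group, and its third neighbour is O5. That oxygen bridges two carbons, with a single bond to C9 on one side and a single bond to C4 on the other. What does C4 bear? An ethynyl group, and a double bond to C8, a terminal methylene end with two hydrogens. You have four reacting atoms, then, in a chain: C9, O5, C4, C8. Which bonds change? C9-O5 breaks, and C9-C8 forms, a new carbon-carbon bond between the two ends of that chain. C4-O5 rises to a double bond, and C4-C8 drops to a single bond. The carbon that moves from O5 to C8 is C9, with both its nitrogens. At the saddle point the reacting atoms form a ring of four atoms. What is new in `[H]/N=[C:9](/N)[CH2:8][C:4](=[O:5])C#C`? C4 is now a ketone carbon, and C8 is a methylene between C4 and C9.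

On geometries from B3LYP-D3(BJ)/def2-SVP throughout: electronic energies in the gas phase, with barriers from the minimum at the reactant end of the path. 57.3 kcal/mol at B3LYP-D3(BJ)/def2-SVP, 61.8 kcal/mol at ωB97M-V/def2-TZVP: this step's barrier moves by +4.5 kcal/mol between the two. Among the 82 steps of its class computed alike the median move is +1.4 kcal/mol; between -0.2 kcal/mol and +2.8 kcal/mol lie eight of ten: this step lies over the upper end of that span. Here the allowance outweighs the class's median move, +1.4 kcal/mol; for a next step computed alike expect the barrier at ωB97M-V/def2-TZVP within 1.6 kcal/mol of its barrier at B3LYP-D3(BJ)/def2-SVP plus the class's median: eight of ten or more of the counted steps lay inside. Left as it stands, this step's 57.3 kcal/mol at B3LYP-D3(BJ)/def2-SVP lies 4.5 kcal/mol from its barrier at ωB97M-V/def2-TZVP; once the median is added the distance is 3.1 kcal/mol (the sum: 58.7 kcal/mol): outside the allowance. This step is itself among the 82 steps counted.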